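`C/[N:3]=[CH:5]/[CH:8]=[N+:9]=[N-:2]>>C[n:3]1[cH:5][cH:8][n:9][n:2]1`

`C/[N:3]=[CH:5]/[C:8](C1CCC1)=[N+:9]=[N-:2]>>C[n:3]1[cH:5][c:8](C2CCC2)[n:9][n:2]1`

The two reactions drawn here belong to one class: read from left to right, each is a ring closure of an alpha-diazoimine to a 1,2,3-triazole.

The hydrogen member and the cyclobutyl member share one reacting chain of five atoms. N3, the imine nitrogen, carries a methyl group and is double-bonded to C5, a carbon bearing hydrogen. C5 is joined to C8, the diazo carbon; C8 is double-bonded to N9, the positively charged central nitrogen; and N9 is double-bonded to N2, the negatively charged terminal nitrogen. Ring closure joins the two ends of this chain: in both reactions N3-N2 forms, and no bond is drawn as breaking. With the ring written in localised bonds, N3-C5 and C8-N9 drop to single bonds and C5-C8 rises to a double bond. Each product is a neutral triazole with the methyl group on N3. Its ring has five members, three nitrogen atoms and two carbon atoms. The two members differ in one group, the substituent on C8: the hydrogen member carries hydrogen there, and the cyclobutyl member carries a cyclobutyl group, attached through one of its ring carbons. C8 lies two bonds from N3 by way of C5 and two bonds from N2 by way of N9, and it is one end of C5-C8. In the product the group stands on C8, the ring carbon between C5 and N9.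

At 1.0 kcal/mol or less a gap counts as too close to call; the barriers are given in electronic energy, in the gas phase; both levels use one set of geometries, optimised at B3LYP-D3(BJ)/def2-SVP; the zero of both barriers is the reactant at its lowest located minimum.

At B3LYP-D3(BJ)/def2-SVP the barrier is 7.9 kcal/mol for the hydrogen member and 9.7 kcal/mol for the cyclobutyl member; the gap is 1.8 kcal/mol, and the lower barrier is the hydrogen member's.

The barriers at B3LYP-D3(BJ)/def2-TZVP are 9.1 kcal/mol for the hydrogen member and 10.0 kcal/mol for the cyclobutyl member, a gap of 0.9 kcal/mol: too close to call.

The change from B3LYP-D3(BJ)/def2-SVP to B3LYP-D3(BJ)/def2-TZVP moves the hydrogen member's barrier by +1.2 kcal/mol and the cyclobutyl member's by +0.3 kcal/mol: the gap (the cyclobutyl member's barrier less the hydrogen member's) goes from +1.8 kcal/mol to +0.9 kcal/mol and so moves by 0.9 kcal/mol.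

Taking the counted pairs of the class together, 31 pairs of 31 reactions, 1.2 kcal/mol is the median size of a barrier's move and 0.2 kcal/mol that of a gap's; eight of ten gaps move by 0.7 kcal/mol or less; 18 of the pairs have a gap that is called at B3LYP-D3(BJ)/def2-SVP: at B3LYP-D3(BJ)/def2-TZVP the order is kept in 15 of these, turned round in none and too close to call in 3; this pair is one of those counted.

Should a further pair of this class come up, take the gap at B3LYP-D3(BJ)/def2-SVP as the estimate of the gap at B3LYP-D3(BJ)/def2-TZVP, usually to within 0.7 kcal/mol; a single barrier is another matter: its median move, 1.2 kcal/mol, is at least twice the gap's, 0.2 kcal/mol; none of these numbers says how accurate either level is.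

This pair's own move of the gap, 0.9 kcal/mol, lies beyond the 0.7 kcal/mol that covers eight cases of ten; the order of the two is called at B3LYP-D3(BJ)/def2-SVP and too close to call at B3LYP-D3(BJ)/def2-TZVP.

How often such an estimate holds was counted on some computed cases of the class; for further cases it may hold less often.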